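Look at the two molecules as drawn before you think of any energy. The first is `CO[c:3]1[cH:1][cH:5]o[cH:9]1`, a five-membered ring with one ring oxygen; C5 and C9 both sit next to that oxygen, and C3 carries a methoxy group. The second is `CC[CH:2]=[O:6]`, where C2 bears an ethyl group and is doubly bonded to O6. What has to happen? C9-C2 forms and C5-O6 forms, and the product is the bridged bicycle `CC[C@@H]1O[C@H]2C=C(OC)[C@@H]1O2`. At the transition state the reacting atoms make a ring of six atoms, and the arrangement treated here is the exo one.

How hard should this be? The forecaster reasoned that the five-membered ring would have to give up its special stabilisation. It reasoned that a strong carbon-oxygen double bond would be traded for two single bonds in a bridged framework, so that the drive should be weak. The forecaster thought that the new acetal link and the surviving enol ether would give something back, so the product was expected to lie somewhat below the reactants. The forecaster judged that a carbonyl group without a catalyst would need considerable activation to add to such a ring.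

Now the convention: energies are given in electronic energy at ωB97M-V/def2-TZVP//B3LYP-D3(BJ)/def2-SVP in the gas phase, unless something else is named, and a barrier is counted from the separated molecules. For this saddle point the calculation gives a 21.7 kcal/mol barrier in electronic energy above the separated molecules at ωB97M-V/def2-TZVP//B3LYP-D3(BJ)/def2-SVP in the gas phase. On the height of the climb, the blind forecast of 27.0 kcal/mol for the barrier in electronic energy above the separated molecules at ωB97M-V/def2-TZVP//B3LYP-D3(BJ)/def2-SVP in the gas phase lies 5.3 kcal/mol over the calculated value. The two sides of the reaction are joined by a reaction energy of -3.7 kcal/mol in electronic energy between the separate, relaxed molecules of the two sides at ωB97M-V/def2-TZVP//B3LYP-D3(BJ)/def2-SVP in the gas phase. The blind forecast of -7.0 kcal/mol for the reaction energy in electronic energy between the separate, relaxed molecules of the two sides at ωB97M-V/def2-TZVP//B3LYP-D3(BJ)/def2-SVP in the gas phase lies 3.3 kcal/mol under the calculated value.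

From where else can you count? The two partners form a complex on their way in, and from there the same saddle point stands as a 24.8 kcal/mol barrier in electronic energy above the complex of the two partners at ωB97M-V/def2-TZVP//B3LYP-D3(BJ)/def2-SVP in the gas phase.

And what do other levels make of the same geometries? Side by side, on the geometries optimised at B3LYP-D3(BJ)/def2-SVP, the saddle point's and those of the minima on both sides, the barrier in electronic energy above the separated molecules in the gas phase comes to 20.5 kcal/mol at B3LYP-D3(BJ)/def2-SVP, 23.2 kcal/mol at B3LYP-D3(BJ)/def2-TZVP, 23.1 kcal/mol at M06-2X/def2-TZVP, 16.9 kcal/mol at PBE0-D3(BJ)/def2-SVP and 21.7 kcal/mol at ωB97M-V/def2-TZVP. Against the geometry's own level, in electronic energy in the gas phase, the change from B3LYP-D3(BJ)/def2-SVP to B3LYP-D3(BJ)/def2-TZVP//B3LYP-D3(BJ)/def2-SVP raises the barrier, counted from the separated molecules, by 2.7 kcal/mol. With another functional, in electronic energy in the gas phase, the change from B3LYP-D3(BJ)/def2-SVP to M06-2X/def2-TZVP//B3LYP-D3(BJ)/def2-SVP raises the barrier, counted from the separated molecules, by 2.6 kcal/mol. Finally, in electronic energy in the gas phase, the change from B3LYP-D3(BJ)/def2-SVP to PBE0-D3(BJ)/def2-SVP//B3LYP-D3(BJ)/def2-SVP lowers the barrier, counted from the separated molecules, by 3.7 kcal/mol.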